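Faced with `c1nnc2[n:7]nc3CCCc4ccccc4-c3n21.[CH3:5][Cl:2]>>C1CCc2ccccc2-c2c1n[n+:7](c1nncn21)[CH3:5].[Cl-:2]`, the forecaster thought about the cost of making an ion pair from two neutral molecules. In kind, the step is a displacement of halide from an alkyl halide by a pyridine-type ring nitrogen.

What can be read off the drawing alone? In the substrate N7 bears no hydrogen and is bonded to a second ring nitrogen and to the carbon shared with the five-membered ring. In the chloromethane C5 carries three hydrogens and Cl2. In the products N7 carries the methyl group and a formal positive charge, and Cl2 is chloride. Two bonds change: N7-C5 forms and C5-Cl2 breaks.

How hard should that be? The forecaster reasoned that the transition state would have to pay for the separated charge from its own bonding and electrostatic attraction. The forecaster judged that the fused electron-withdrawing triazole ring should reduce the basicity of the lone pair on N7. It expected the large fused framework to spread some positive charge. It thought the barrier would lie slightly above that of a simple pyridine attacking chloromethane. The forecaster argued that such a weak nucleophile would make the transition state late. It expected C5-Cl2 to be heavily stretched there. It pictured N7-C5 as substantially formed but longer than the final bond.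

Each of those expectations needs a number. Behind the geometries and energies stands a neural network potential named OrbMol v2. Counting starts at the isolated molecules, with gas-phase electronic energy, if nothing else is said.

How high does the barrier lie, then? The computation yields a barrier of 37.1 kcal/mol. The blind guess of 31.0 kcal/mol for the barrier ended up 6.1 kcal/mol too low. The path was followed from one starting conformer.

The next questions concern the saddle point itself. GFN2-xTB supplied both the charges and the Wiberg bond orders. Has charge moved between the two molecules? The substrate has given up charge at the saddle point, and the chloromethane has taken up charge at the saddle point. How much bonding do the two changing bonds have in that structure? The calculation puts an N7-C5 bond order of 0.65 at the saddle point beside a C5-Cl2 bond order of 0.23.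

What do the lengths add? Each needs a yardstick. For the new bond the yardstick is N7-C5 at 1.49 Å in the path's last minimum, and against it stands N7-C5 at 1.78 Å in the transition structure. The guess of 1.93 Å for N7-C5 came out 0.15 Å too long. The bond that goes has C5-Cl2 of length 1.79 Å at the path's start, set against C5-Cl2 at 2.45 Å at the saddle. The guess of 2.40 Å for C5-Cl2 proved 0.05 Å too short. The potential was built to copy ωB97M-V in def2-TZVPD.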